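Which bonds does the step `FC(F)(F)[C:2]#[N+:1][O-:3].N#CC/[N:7]=[CH:5]/c1ccccc1>>N#CC[N:7]1[C:2](C(F)(F)F)=[N:1][O:3][C@@H:5]1c1ccccc1` make, which does it give up, and what stands at each reacting atom?

C2-N7 and O3-C5 are the two bonds to be made; what has to be given up is one bond each from the multiple bonds C2-N1 and N7-C5. The step drawn here, read from left to right, is a 1,3-dipolar cycloaddition of a nitrile oxide to an imine.

On the left stands the nitrile oxide. Its C2 carries a trifluoromethyl group and is triple-bonded to N1, N1 bears a formal positive charge, and the O3 bonded to N1 bears a formal negative charge. Its partner is the imine, in which N7 is double-bonded to C5. C5 carries a phenyl ring and one hydrogen, and N7 carries a cyanomethyl group, a methylene joined to a cyano group.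

On the right stands one neutral molecule, built on a five-membered ring of two nitrogens, two carbons and one oxygen, in the sequence N7, C2, N1, O3, C5. In this ring C2-N1 is a double bond, the formal charges of N1 and O3 are gone, and N7-C5 drops to a single bond. N7 now has three single bonds, to C2, to C5 and to the methylene of the cyanomethyl group. C2 keeps its trifluoromethyl group. C5 bears four different groups, namely O3, N7, the phenyl ring and the hydrogen, and the product is drawn with one configuration at this stereocentre.

By reaction energy is meant the difference between the separate, relaxed molecules of the two sides; electronic energies in the gas phase are used throughout; one set of geometries, optimised at B3LYP-D3(BJ)/def2-SVP, serves both levels. At M06-2X/def2-TZVP this step's reaction energy is -42.4 kcal/mol; at ωB97M-V/def2-TZVP it is -45.2 kcal/mol: the reaction energy shifts by -2.8 kcal/mol. Among the 74 steps counted for this class, the shift has a median of -2.8 kcal/mol, eight of ten from -3.5 kcal/mol to -1.8 kcal/mol; this step is among those counted and lies inside that span. For a further step in this class, the reaction energy at ωB97M-V/def2-TZVP is estimated as the one at M06-2X/def2-TZVP less 2.8 kcal/mol; 1.0 kcal/mol is the margin (how far that span reaches from its median); the margin tells how well the one level can stand in for the other in this class, not how accurate either is. On this step -42.4 kcal/mol less 2.8 kcal/mol gives -45.2 kcal/mol, which is the value computed at ωB97M-V/def2-TZVP to the tenth.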